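`C[C:5]1=[C:1](C(F)(F)F)[C@H:7]2CC[C@@H:9]1[C:6]2=[O:3]`

Let us start with what the board shows. The trifluoromethyl group sits on C1 and the methyl group on C5, and these two alkene carbons are joined by a double bond. C1 is bonded to bridgehead C7, and C5 is bonded to bridgehead C9. The carbonyl carbon C6, with O3 on it, spans C7 and C9 as a one-atom bridge, and a saturated two-carbon chain forms the third bridge. The two bonds to C6 look alike except for what lies one atom beyond each bridgehead: beyond C7 stands the carbon with the trifluoromethyl group, beyond C9 the carbon with the methyl group. Here is the step as we draw it: `C[C:5]1=[C:1](C(F)(F)F)[C@H:7]2CC[C@@H:9]1[C:6]2=[O:3]>>C[C:5]1=[CH:9]CC[CH:7]=[C:1]1C(F)(F)F.[C-:6]#[O+:3]`. As drawn, from left to right, this step is a cheletropic loss of carbon monoxide from a cyclic ketone to a diene.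

Reading the two sides against each other, C7-C6 and C9-C6 break, so C6 and O3 leave as carbon monoxide. C7-C1 and C5-C9 rise to double bonds, and C1-C5 drops to a single bond. The carbon-oxygen double bond of the ketone ends up as the triple bond of carbon monoxide. The ring on the right of the arrow has six atoms and carries a conjugated diene.

Now what would one expect from these structures alone? The forecaster reasoned that a conjugated diene plus a very stable diatomic should pay for the climb and keep the barrier down. It expected the transition state to come while the two bonds to C6 are only moderately stretched, and that should make it early. The forecaster pictured a single concerted stage through one saddle point, with no intermediate.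

The forecaster argued that the two substituents should break the symmetry slightly. As a bond to C6 lengthens, the ring should develop slight electron-poor character over the bridgehead being released and the far alkene carbon. Releasing C7 would place that character on C7 and C5, where the methyl group should help. Releasing C9 would place it on C9 and C1, where the trifluoromethyl group should hurt. The forecaster concluded that C7-C6 should lengthen ahead of C9-C6.

Now we turn to the calculation. What follows is electronic energy at B3LYP-D3(BJ)/def2-SVP in the gas phase wherever nothing else is named, with each barrier counted from the minimum at the reactant end of the path. Bond orders are Wiberg bond orders in the IAO basis and charges are IAO charges.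

Let us walk along the path from the reactant end. Take the two bonds to the carbonyl carbon: at 1% of the stretch of the path in which the bonds change the electronic energy at B3LYP-D3(BJ)/def2-SVP in the gas phase is 10.0 kcal/mol above the minimum at the reactant end of the path, with C7-C6 at 1.59 Å (bond order 0.88), C9-C6 at 1.63 Å (0.85).

Where on this path does the saddle point lie? The transition state lies at 50% of the stretch of the path in which the bonds change. There we look at the two bonds to C6 again: at 50% of the stretch of the path in which the bonds change the electronic energy at B3LYP-D3(BJ)/def2-SVP in the gas phase is 35.4 kcal/mol above the minimum at the reactant end of the path, with C7-C6 at 2.06 Å (bond order 0.42), C9-C6 at 2.13 Å (0.38).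

How high is that climb? The calculation finds a barrier of 35.4 kcal/mol in electronic energy above the minimum at the reactant end of the path at B3LYP-D3(BJ)/def2-SVP in the gas phase. Beside it stands a barrier of 38.4 kcal/mol in electronic energy above the minimum at the reactant end of the path at ωB97M-V/def2-TZVP//B3LYP-D3(BJ)/def2-SVP in the gas phase. The blind forecast of 18.0 kcal/mol for the barrier in electronic energy above the minimum at the reactant end of the path at B3LYP-D3(BJ)/def2-SVP in the gas phase came out 17.4 kcal/mol too low. Turning to the place of the saddle point on the path, the blind forecast that the transition state would be early does not hold: judged by how far the bond changes have come, the transition state is central.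

Do C7-C6 and C9-C6 change together or one after the other? C7-C6 is half changed at 47% of the stretch of the path in which the bonds change, and C9-C6 is half changed at 43% of that stretch. The blind forecast that C7-C6 would change before C9-C6 along the path has the numbers leaning against it: they put C9-C6 ahead, both here and in the lengths at the saddle point, though not by enough on every measure for a firm call. For the shape of the path, the forecast that the path would run in one stage holds: the path runs in one stage.

Then we look at the bonds to C6 once more: at 98% of the stretch of the path in which the bonds change the electronic energy at B3LYP-D3(BJ)/def2-SVP in the gas phase is 19.7 kcal/mol above the minimum at the reactant end of the path, with C7-C6 at 2.61 Å (bond order 0.05), C9-C6 at 2.64 Å (0.05). The point at 98% of that stretch is not the path's end: its energy stands 12.1 kcal/mol above the minimum at the product end of the path. The calculation gives a reaction energy of 7.6 kcal/mol in electronic energy between the minima at the two ends of the path at B3LYP-D3(BJ)/def2-SVP in the gas phase.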